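In `C[C:9](C)=[S+:1][O-:8].c1coc([C:2]#[CH:3])n1>>C[C:9]1(C)[S:1][O:8][CH:3]=[C:2]1c1ncco1`, the bonds that have to be made are C9-C2 and O8-C3, and no bond has to be broken outright. The step drawn here, read from left to right, is a 1,3-dipolar cycloaddition of a sulfine (a thiocarbonyl oxide) to an alkyne. The sulfine `C[C:9](C)=[S+:1][O-:8]` carries two methyl groups on C9, and C9 is joined by a double bond to S1. S1 bears a formal positive charge and is joined by a single bond to O8, which bears a formal negative charge. The atoms C9, S1 and O8 make up the chain across which the alkyne adds, with C9 and O8 as its two ends. The alkyne `c1coc([C:2]#[CH:3])n1` is terminal: C3 bears one hydrogen, and C2 bears an oxazole ring, attached through the ring carbon that lies between the ring oxygen and the ring nitrogen. C2-C3 is drawn as a triple bond. The ends of the chain meet the alkyne carbons in one way as drawn: C9 bonds to C2, the carbon with the oxazole ring, and O8 bonds to C3, the carbon with the hydrogen. C9-S1 drops to a single bond, and C2-C3 drops to a double bond. S1-O8 is drawn as a single bond on both sides of the arrow. The formal charges on S1 and O8 are absent from the product `C[C:9]1(C)[S:1][O:8][CH:3]=[C:2]1c1ncco1`. New in it is a five-membered ring of C9, S1, O8, C3 and C2. C9 now bears its two methyl groups, S1 and C2; C3 bears its hydrogen and O8; C2 bears the oxazole ring and C9. Electronic energies in the gas phase, barriers from the separated molecules; both levels on geometries from B3LYP-D3(BJ)/def2-SVP. The barrier of this step: 8.8 kcal/mol at B3LYP-D3(BJ)/def2-SVP; 18.0 kcal/mol at B3LYP-D3(BJ)/def2-TZVP; the move, +9.2 kcal/mol. For that change the class's median is +8.2 kcal/mol over 511 steps computed alike; eight of ten lie between +6.9 kcal/mol and +9.8 kcal/mol; this step lies inside that span. What to allow for on a next step of this class computed alike: 1.6 kcal/mol around the barrier at B3LYP-D3(BJ)/def2-SVP with the class's median added, as in eight of ten or more of these steps. For this step the sum is 17.0 kcal/mol and the barrier at B3LYP-D3(BJ)/def2-TZVP 18.0 kcal/mol: 1.0 kcal/mol apart, within the allowance.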